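Bonds to make and break, read from `FC(F)[CH2:1][OH:5].C1CC[C:9](=[O:6])C1>>FC(F)[CH:1]=[O:5].C1CC[CH:9]([OH:6])C1`: H1-C9 forms, H5-O6 forms, H1-C1 breaks, O5-H5 breaks. As drawn, from left to right, this step is an uncatalysed transfer of two hydrogens from an alcohol to a carbonyl group.

The alcohol is `[OH:5][CH2:1]C(F)F` and the carbonyl partner is `[O:6]=[C:9]1CCCC1`, cyclopentanone. Both are neutral, and the reaction as drawn holds nothing besides these two molecules. In the alcohol, C1 is a methylene carbon: it bears H1, a second hydrogen that has no label, O5, and a neighbouring carbon with two fluorines and one hydrogen. No fluorine stands on C1 itself. O5 bears H5 and is otherwise bound to C1 alone. In the ketone, C9 is the carbonyl carbon of a five-membered ring. Its neighbours are O6 and two ring methylene carbons, and the ring holds four methylene groups in all. O6 is bound to C9 alone.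

H1 passes from carbon to carbon, C1 to C9. H5 passes from oxygen to oxygen, O5 to O6. The two hydrogens start on bonded atoms of the alcohol and end on bonded atoms of the ketone. C1-O5 rises to a double bond and C9-O6 drops to a single bond. No ring bond is touched, and the carbon-carbon bond beside C1 stays as drawn. New in the products: `[O:5]=[CH:1]C(F)F`, difluoroacetaldehyde, where C1 is an aldehyde carbon with its unnamed hydrogen and the difluoromethyl group, and `[OH:6][CH:9]1CCCC1`, cyclopentanol, where C9 bears the former H1 and a hydroxyl group made of O6 and the former H5.

Gas phase, electronic energies, barriers from the separated molecules; the geometries come from B3LYP-D3(BJ)/def2-SVP. +6.7 kcal/mol: by so much this step's barrier moves from B3LYP-D3(BJ)/def2-SVP, 25.0 kcal/mol, to B3LYP-D3(BJ)/def2-TZVP, 31.7 kcal/mol. Among the 51 steps of its class computed alike the median move is +5.4 kcal/mol; between +4.7 kcal/mol and +6.1 kcal/mol lie eight of ten: this step lies over the upper end of that span. The barrier at B3LYP-D3(BJ)/def2-SVP with the class's median added came within 0.7 kcal/mol of the barrier at B3LYP-D3(BJ)/def2-TZVP in eight of ten or more of these steps: allow for as much on a next step of the class. For this step the sum did not come within the allowance: 30.4 kcal/mol, 1.3 kcal/mol from its barrier at B3LYP-D3(BJ)/def2-TZVP; without the median added the miss is 6.7 kcal/mol; this step is one of the 51 steps counted.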